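Two bonds have to be made in `C[N-:2][N+:3]#[C:6]c1ccccc1.CS[C:4]#[CH:8]>>CS[c:4]1[n:2](C)[n:3][c:6](-c2ccccc2)[cH:8]1`: C6-C8 and N2-C4. None has to be broken outright.

As drawn, from left to right, this step is a 1,3-dipolar cycloaddition of a nitrile imine to an alkyne.

What are the two molecules? On the left stands the nitrile imine `C[N-:2][N+:3]#[C:6]c1ccccc1`, with its reacting atoms in the line N2, N3, C6. N2 bears a methyl group and the formal negative charge. N3 bears the formal positive charge and is triply bonded to C6, which bears the phenyl ring. Its partner is the alkyne `[CH:8]#[C:4]SC`: C4 bears the methylthio group, C8 bears a hydrogen, and a triple bond joins the two.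

Which end meets which? C8, the carbon with the hydrogen, binds C6. C4, the carbon with the sulfur, binds N2.

What is new in `CS[c:4]1[cH:8][c:6](-c2ccccc2)[n:3][n:2]1C`? A five-membered ring of N2, N3, C6, C8 and C4 now stands, closed by the two new bonds. C6-N3 and C8-C4, drawn triple on the left, are drawn as ring bonds here, and the formal charges are gone.

Counted from the complex of the two partners: electronic energies, gas phase, geometries from B3LYP-D3(BJ)/def2-SVP throughout.

The barrier of this step: 10.4 kcal/mol at M06-2X/def2-TZVP; 9.5 kcal/mol at ωB97M-V/def2-TZVP; the move, -0.9 kcal/mol.

In its class the 121 steps computed alike have a median move of -1.3 kcal/mol; eight of ten moves range from -1.9 kcal/mol to -0.9 kcal/mol: this step lies at the upper edge of that span.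

Take what M06-2X/def2-TZVP gives for the barrier of a next step computed alike, add the class's median, and the result estimates the ωB97M-V/def2-TZVP barrier within an allowance of 0.6 kcal/mol: of the steps counted, eight of ten or more bear that out.

With nothing added this step's barriers at M06-2X/def2-TZVP and at ωB97M-V/def2-TZVP lie 0.9 kcal/mol apart; the class's median added gives a sum of 9.1 kcal/mol, 0.4 kcal/mol away: within the allowance.

This step is one of the 121 steps counted.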